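Take the structures as drawn, and ask which groups sit on or next to the reacting atoms: `CC(=O)[N-:6]/[N+:9](C)=[N:2]/C.CS[C:5]#[C:7]C>>CS[C:5]1=[C:7](C)[N:6](C(C)=O)[N:9](C)[N:2]1C`. The step drawn here, read from left to right, is a 1,3-dipolar cycloaddition of an azimine to an alkyne.

What do you have in the azimine, `CC(=O)[N-:6]/[N+:9](C)=[N:2]/C`? You have a chain of three nitrogens. At one end stands N6, which has the formal negative charge and carries an acetyl group. In the middle stands N9, which has the formal positive charge and carries a methyl group. At the other end stands N2, with a methyl group of its own and a double bond to N9. N9 and N6 are joined by a single bond.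

And the alkyne, `CS[C:5]#[C:7]C`? You see a carbon-carbon triple bond, C5-C7, with a methylthio group on C5 and a methyl group on C7. Neither alkyne carbon bears a hydrogen.

Which bonds must change? Each end of the nitrogen chain meets one alkyne carbon. N2-C5 forms, and N6-C7 forms. N2-N9 drops to a single bond, and C5-C7 drops to a double bond. N9-N6 is drawn as a single bond on both sides. At the saddle point, the reacting atoms form a ring of five atoms.

What is new in the product, `CS[C:5]1=[C:7](C)[N:6](C(C)=O)[N:9](C)[N:2]1C`? You now have a five-membered ring of three nitrogens and two carbons, and no atom carries a formal charge. C5 bears N2 beside its methylthio group, C7 bears N6 beside its methyl group, and the double bond between them lies in the ring.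

Gas phase, electronic energies, barriers from the separated molecules; the geometries come from B3LYP-D3(BJ)/def2-SVP. Between M06-2X/def2-TZVP and ωB97M-V/def2-TZVP this step's barrier moves by -1.6 kcal/mol: from 11.7 kcal/mol to 10.1 kcal/mol. Of its class 255 steps are computed alike: for them that move has a median of -0.9 kcal/mol, and eight of ten lie between -1.7 kcal/mol and -0.2 kcal/mol: this step lies inside that span. A next step of this class computed alike: its barrier at M06-2X/def2-TZVP plus the class's median, give or take 0.8 kcal/mol, is what to expect at ωB97M-V/def2-TZVP: it held in eight of ten or more of these steps. This step's own sum, 10.8 kcal/mol, misses its barrier at ωB97M-V/def2-TZVP by 0.7 kcal/mol: within the allowance.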